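What exactly is drawn? The reaction is `O=c1o[cH:7][cH:1][c:4](C(F)(F)F)[cH:5]1.CS[C:8]#[CH:6]>>CS[C:8]1=[CH:6][C@H:7]2OC(=O)[C@@H:5]1[C:4](C(F)(F)F)=[CH:1]2`. In the ring of `O=c1[cH:5][c:4](C(F)(F)F)[cH:1][cH:7]o1`, C7 sits beside the ring oxygen and C5 beside the carbonyl carbon, and the trifluoromethyl group sits on C4, next to C5. Two bonds form, C5-C8 and C7-C6. The one change lies on the alkyne. The methylthio partner `[CH:6]#[C:8]SC` carries its group on C8, an atom that gains a bond, and the hydrogen member has a hydrogen there, in `C#C`.

What should that group do? The forecaster reasoned that the lactone and the trifluoromethyl group would make this diene electron-poor. It reasoned that such a diene would react best with an electron-rich alkyne. The forecaster judged that bare acetylene would be a poor partner. It expected the sulfur lone pair to raise the filled orbital of the alkyne and to push electron density onto C6. The forecaster expected the methylthio member to have the lower barrier, and it guessed how wide the gap would be.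

Energies are given in electronic energy at ωB97M-V/def2-TZVP//B3LYP-D3(BJ)/def2-SVP in the gas phase, unless something else is named, and a barrier is counted from the separated molecules. The blind forecast that the methylthio member would have the lower barrier holds: the barrier in electronic energy above the separated molecules at ωB97M-V/def2-TZVP//B3LYP-D3(BJ)/def2-SVP in the gas phase for the hydrogen member, 21.8 kcal/mol, is higher than that for the methylthio member, 20.3 kcal/mol. How wide is the gap? The barrier in electronic energy above the separated molecules at ωB97M-V/def2-TZVP//B3LYP-D3(BJ)/def2-SVP in the gas phase of the methylthio member lies 1.5 kcal/mol below that of the hydrogen member. On that width, the blind forecast of 3.5 kcal/mol for the gap by which the methylthio member would lie below the other, both barriers taken in electronic energy above the separated molecules at ωB97M-V/def2-TZVP//B3LYP-D3(BJ)/def2-SVP in the gas phase, came out 2.0 kcal/mol too large, which counts as a hit.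

A barrier is one number, and what has to be known next is the state of each forming bond. Here by bond order is meant the Wiberg bond order in the IAO basis, at B3LYP-D3(BJ)/def2-SVP. Where on the path do the two saddle points stand? The transition state is early in both members.

The methylthio group stands on C8. The bond to ask about next is C5-C8. The share of its change in bond order that C5-C8 has made at the transition state of the hydrogen member, 32%, is larger than that at the transition state of the methylthio member, 24%. Then comes the other new bond, at the far end of the alkyne: C7-C6 stands at 34% of its change in bond order at the transition state of the hydrogen member, and C7-C6 stands at 39% of its change in bond order at the transition state of the methylthio member. For the hydrogen member alone, at the transition state of the hydrogen member, C7-C6 and C5-C8 are about equally far along.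

How evenly do the two bonds change? The synchronicity at the transition state of the methylthio member, 0.77, is smaller than that at the transition state of the hydrogen member, 0.98. And what of their mean? The mean share of their change in bond order that the two forming bonds have made at the transition state of the hydrogen member, 33%, and that at the transition state of the methylthio member, 32%, are about the same.

Where does the step end? For the methylthio member the product is `CSC1=C[C@@H]2C=C(C(F)(F)F)[C@H]1C(=O)O2`, and the reaction energy in electronic energy between the separate, relaxed molecules of the two sides at ωB97M-V/def2-TZVP//B3LYP-D3(BJ)/def2-SVP in the gas phase for the hydrogen member, -41.7 kcal/mol, is higher than that for the methylthio member, -43.8 kcal/mol.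

How far does the effect on the barrier hang on the level? The barrier in electronic energy above the separated molecules at B3LYP-D3(BJ)/def2-SVP in the gas phase for the methylthio member, 15.4 kcal/mol, is lower than that for the hydrogen member, 17.7 kcal/mol.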